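As drawn, `CC(=O)[C:1]#[N+:8][O-:7].O=C/[CH:5]=[CH:2]/C(F)(F)F>>CC(=O)[C:1]1=[N:8][O:7][C@H:5](C=O)[C@H:2]1C(F)(F)F` carries an acetyl group on C1, a formyl group on C5 and a trifluoromethyl group on C2. The step drawn here, read from left to right, is a 1,3-dipolar cycloaddition of a nitrile oxide to an alkene. The nitrile oxide `CC(=O)[C:1]#[N+:8][O-:7]` contributes the chain of C1, N8 and O7: C1 is triply bonded to N8, N8 holds a formal positive charge, and O7, singly bonded to N8, holds a formal negative charge. The alkene `O=C/[CH:5]=[CH:2]/C(F)(F)F` contributes C2 and C5, joined by a double bond and bearing one hydrogen each; its formyl and trifluoromethyl groups are drawn on opposite sides of that double bond. The product `CC(=O)[C:1]1=[N:8][O:7][C@H:5](C=O)[C@H:2]1C(F)(F)F` is a single molecule with a ring of five atoms, C1, N8, O7, C5 and C2, and it holds no formal charges. Two bonds are new. C1-C2 forms between the nitrile carbon and the alkene carbon bearing the trifluoromethyl group. O7-C5 forms between the oxygen and the alkene carbon bearing the formyl group. The drawing shows this one pairing of the ends, and the other, C1 to C5 with O7 to C2, does not appear in it. No bond is drawn as gone. C1-N8 drops to a double bond, and C2-C5 drops to a single bond. On the product side, C2 and C5 are both stereocentres, each drawn with a defined configuration. The geometries, the harmonic frequencies and the energies all come from one level, B3LYP-D3(BJ)/def2-SVP in the gas phase; the class is one in which two molecules become one; both reaction energies are taken between the separate, relaxed molecules of the two sides, the reactant side's energy being taken off the product side's. For this step the calculation gives a reaction energy of -43.9 kcal/mol in electronic energy and of -40.4 kcal/mol with zero-point energy: its correction is +3.5 kcal/mol. Zero-point energy is what vibrations hold even at absolute zero; where two molecules join, part of their translation and rotation turns into new vibrations, which add to the product side's zero-point energy. Leaving the class aside and counting all 22,029 computed steps in which two molecules become one, none larger than 28 non-hydrogen atoms, the corrections have their median at +4.5 kcal/mol; +3.4 kcal/mol to +5.6 kcal/mol holds four in five; a step of an unknown class can go by this: add 4.5 kcal/mol to its electronic reaction energy, give or take 1.1 kcal/mol. That count is mostly of cycloadditions, though, and a whole class of any kind can lie outside its margin. For the 1,539 steps counted in this class alone the correction has a median of +3.8 kcal/mol and spans +3.0 kcal/mol to +4.6 kcal/mol in four cases of five; this step's own correction lies inside that range. The reaction energy with zero-point energy of a further step of this class is estimated by its electronic reaction energy plus 3.8 kcal/mol, the margin being 0.8 kcal/mol, that range's farthest reach from its median; the margins told here describe the correction's spread, not the reaction energy's accuracy. Worked on this step, the rule by the count of molecules gives -39.4 kcal/mol; computed: -40.4 kcal/mol; 1.0 kcal/mol apart, inside the count's margin of 1.1 kcal/mol. By the class's rule the estimate is -43.9 kcal/mol plus 3.8 kcal/mol, or -40.1 kcal/mol: a gap of 0.3 kcal/mol to the computed -40.4 kcal/mol, inside that rule's margin of 0.8 kcal/mol; here the class's rule comes nearer. For steps of this kind the more reliable ωB97M-V/def2-TZVP puts the electronic reaction energy about 7 kcal/mol lower than B3LYP-D3(BJ)/def2-SVP does, which would make it about -51 kcal/mol for this step.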